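Which groups sit at the reacting atoms? In `[BH3-:8][NH3+:9].C[C:3](C)=[N:7]CC#N>>[BH2:8][NH2:9].C[CH:3](C)[NH:7]CC#N`, C3 of the imine bears two methyl groups and is doubly bonded to N7, and N7 bears a cyanomethyl group. B8 of the amine borane bears three hydrogens, H8 among them, and N9 bears three, H9 among them. B8 carries the formal negative charge, N9 the formal positive one.

As drawn, from left to right, this step is a transfer of two hydrogens from an amine borane to an imine.

Which bonds change? H9-N9 breaks and H9-N7 forms; B8-H8 breaks and H8-C3 forms. C3-N7 drops to a single bond.

What stands on the product side as drawn? In `C[CH:3](C)[NH:7]CC#N`, C3 bears the former H8 and N7 bears the former H9. In `[BH2:8][NH2:9]`, B8 and N9 each bear two hydrogens, and neither carries a formal charge.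

The structures are the gas-phase ones throughout, and a solvent model is laid on them in single-point calculations; one level serves throughout, B3LYP-D3(BJ)/def2-SVP, and the energies are electronic; each barrier stands above the separated molecules.

This step has a barrier of 2.9 kcal/mol in the gas phase and one of 9.0 kcal/mol in a conductor-like polarizable continuum model of toluene: a change of +6.1 kcal/mol.

Among the steps counted for the class, 117 in all, eight of ten shifts lie from +3.7 kcal/mol to +6.1 kcal/mol, around a median of +5.2 kcal/mol; this step, itself counted, lies at the upper edge of that span.

As for a further step of this class, the barrier in the gas phase plus 5.2 kcal/mol serves as the estimate of the one in the conductor-like model of toluene; the margin on that is 1.5 kcal/mol, the span's greatest distance from the median; that margin is on the change of medium alone.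

Carried out on this step, the rule gives 2.9 kcal/mol plus 5.2 kcal/mol, that is 8.1 kcal/mol, and the calculation in the conductor-like model of toluene has 9.0 kcal/mol; the two lie 0.9 kcal/mol apart, inside the margin; with nothing added the gap would be 6.1 kcal/mol. On the same geometries the more reliable ωB97M-V/def2-TZVP gives this step a gas-phase barrier of 11.1 kcal/mol.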